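Student: How high is the barrier when these two molecules join, and where on the way does the transition state lie?

Tutor: Let us begin with the drawing, and take the step as written: `CC(=O)[N-:8][N+:9](C)=[CH2:4].C/[CH:2]=[CH:5]\CC#N>>CC(=O)[N:8]1[N:9](C)[CH2:4][C@@H:2](C)[C@H:5]1CC#N`. On the left stands a molecule with two neighbouring nitrogens. N8 bears an acetyl group and a formal negative charge. N9 bears a methyl group and a formal positive charge, and a double bond joins N9 to C4, a methylene end with no other substituent. The other molecule is an alkene, with a double bond between C2 and C5. C2 bears a methyl group. C5 bears a methylene group that leads on to a cyano group.

Now compare the two sides. The methylene carbon C4 is bonded to C2, the carbon with the methyl group, and N8 is bonded to C5, the carbon with the cyano side chain. So C4-C2 forms and N8-C5 forms. C4-N9 drops to a single bond, and C2-C5 drops to a single bond. The product holds a five-membered ring. The acetyl group and the cyano group stand in the product just as they stand in the reactants, and the formal charges on N8 and N9 are gone.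

As drawn, from left to right, this step is a 1,3-dipolar cycloaddition of an azomethine imine to an alkene.

This path runs through the exo transition state, with the methyl group on C2 as the reference group. Two conventions come in now. Unless something else is named, barriers are counted from the complex of the two partners and given in electronic energy, in the gas phase, at B3LYP-D3(BJ)/def2-SVP. Also, by bond order is meant the Wiberg bond order in the IAO basis.

Look at C4 with C2 and at N8 with C5, the atoms of the two new bonds. In the calculation, the point at 26% of the stretch of the path in which the bonds change has an electronic energy at B3LYP-D3(BJ)/def2-SVP in the gas phase of 7.8 kcal/mol above the complex of the two partners, with 2.47 Å for C4-C2 (bond order 0.15), 2.46 Å for N8-C5 (0.13).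

Now your question: how high is the barrier? The climb comes out as a barrier of 10.3 kcal/mol at B3LYP-D3(BJ)/def2-SVP in the gas phase, in electronic energy, above the complex of the two partners, and beside it stands a barrier of 15.8 kcal/mol at ωB97M-V/def2-TZVP//B3LYP-D3(BJ)/def2-SVP in the gas phase, in electronic energy, above the complex of the two partners.

Where does the transition state lie on the way? 44% of the stretch of the path in which the bonds change lies before the transition state, and the two forming bonds have made 33% of their change in bond order at the transition state, on average: by that measure (under 40% early, over 60% late) it is early; where it lies on the way, in per cent of the stretch, is another measure.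

The path has a single stage.

Return to C4-C2 and N8-C5, the two bonds of the new ring. The point at 96% of the stretch of the path in which the bonds change has an electronic energy at B3LYP-D3(BJ)/def2-SVP in the gas phase of 23.2 kcal/mol below the complex of the two partners, with 1.56 Å for C4-C2 (bond order 0.96), 1.68 Å for N8-C5 (0.86).

From the point at 96% of that stretch the energy has 13.2 kcal/mol yet to fall to the minimum at the product end of the path. The step comes with a -36.4 kcal/mol reaction energy at B3LYP-D3(BJ)/def2-SVP in the gas phase, in electronic energy, between the minima at the two ends of the path.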